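`CS[C:5]([O:2][CH2:3][C:1](c1ccncc1)=[CH2:4])=[S:7]>>CS[C:5](=[O:2])[S:7][CH2:4][C:1](c1ccncc1)=[CH2:3]`

`COC[C:1](=[CH2:4])[CH2:3][O:2][C:5](SC)=[S:7]>>COC[C:1]([CH2:4][S:7][C:5](SC)=[O:2])=[CH2:3]`

Each of the two reactions drawn here, read from left to right, is a [3,3] rearrangement of an O-allylic thiono compound to the S-allylic thiolo compound, drawn as one step.

The single change between the two structures is the group on C1: the 4-pyridyl member carries a pyridine ring joined there through the ring carbon para to the nitrogen, and the methoxymethyl member carries a methylene group linked to a methoxy oxygen. Everything else in the two reactants is the same. C1 also bears the methylene carbon C3, which is bonded to O2, and the terminal methylene carbon C4, which is double-bonded to C1. O2 is bonded to C5, a thiocarbonyl carbon that holds the sulfur S7 by a double bond and also bears a methylthio group. In both reactions the S7-C4 bond forms and the O2-C3 bond breaks. C5-O2 rises to a double bond, S7-C5 drops to a single bond, C3-C1 rises to a double bond, and C1-C4 drops to a single bond. C1 keeps its three neighbours, and the changed group thus stands on an atom next to both C3 and C4. Each product is a thiolo compound: C5 is now a carbonyl carbon, S7 links C5 to C4, and C3 is the terminal methylene carbon.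

All barriers here come from one level, B3LYP-D3(BJ)/def2-SVP, in the gas phase; the two barriers have the same kind of zero: the reactant at its lowest located minimum; the geometries come from B3LYP-D3(BJ)/def2-SVP for both kinds of energy, the harmonic frequencies from the same level; at 1.0 kcal/mol or less a gap counts as too close to call; the free energies are for 298.15 K, each molecule taken as an ideal gas at 1 atm.

For the 4-pyridyl member the barrier in electronic energy is 24.8 kcal/mol, for the methoxymethyl member it is 26.2 kcal/mol; the gap is 1.4 kcal/mol, and the lower barrier is the 4-pyridyl member's.

The 4-pyridyl member's barrier stands at 24.0 kcal/mol and the methoxymethyl member's at 23.7 kcal/mol in free energy; at 0.3 kcal/mol apart the two are too close to call.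

Going from electronic energy to free energy, the barrier of the 4-pyridyl member moves by -0.8 kcal/mol, that of the methoxymethyl member by -2.5 kcal/mol; the gap between the two, counted as the methoxymethyl member's barrier less the 4-pyridyl member's, changes from +1.4 kcal/mol to -0.3 kcal/mol, by 1.7 kcal/mol.

With 155 pairs of 135 reactions of this class counted, a barrier's move has a median size of 0.8 kcal/mol, a gap's move one of 0.6 kcal/mol, and eight of ten gaps move by no more than 1.1 kcal/mol; where the gap is called in electronic energy, in 83 pairs, the order holds in free energy in 65, turns in none and is too close to call in 18; this pair is among those counted.

For a further pair of this class, carry the gap over from electronic energy to free energy unchanged and allow 1.1 kcal/mol, which covers eight cases of ten; a barrier by itself moves by 0.8 kcal/mol in the median, more than a gap (0.6 kcal/mol) but less than twice as far; these numbers are on the change of the kind of energy alone, not on how true the harmonic treatment is.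

Worked on this pair: a move of 1.7 kcal/mol, beyond the allowance of 1.1 kcal/mol; the pair's order, called in electronic energy, comes too close to call in free energy.

How often such an estimate holds was counted on some computed cases of the class; for further cases it may hold less often.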